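Let us put the reactant on the board, `O[C:6]1([OH:3])N=NC=[CH:1]1`, and read what sits around the atoms that react. It is a five-membered ring. C6 is a ring carbon that carries two hydroxyl groups, one of them O3 with its hydrogen H3. Inside the ring C6 is bonded on one side to a nitrogen of the azo unit and on the other side to C1. C1 is an alkene carbon with one hydrogen of its own, and its double-bond partner is bonded to the other azo nitrogen.

Now the product, `O[C:6](/N=N\C=[CH2:1])=[O:3]`. The ring is open. C6 is the carbon of a carboxylic acid group and keeps its bond to nitrogen, and C1 is the terminal methylene end of a vinyl group on the other nitrogen. Setting the two drawings side by side, we read off the bookkeeping. C6-C1 breaks. O3-H3 breaks. C1-H3 forms. C6-O3 rises to a double bond. The atoms C6, O3, H3 and C1 make a ring of four at the saddle point.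

What would one expect from the drawings alone? The forecaster reasoned that a four-centre hydrogen shift is costly, because the hydrogen would have to bridge two atoms at an awkward angle. It reasoned that the substituents should soften this cost. The forecaster pictured positive charge building on C6 as the carbon-carbon bond stretches, and it thought that the lone pairs of the two oxygens would stabilise that charge. The forecaster assumed that the negative charge left on C1 would spread toward the azo nitrogens. It concluded that the heavy-atom bond could break well before the hydrogen commits to C1, so the carbon-carbon distance was expected to be long while the hydrogen should still sit away from C1. The forecaster argued that opening the ring and gaining conjugation should pull the barrier below that of a plain four-centre elimination.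

How do the three distances look at the saddle point? The calculation gives C6-C1 at 2.52 Å and O3-H3 at 1.01 Å and C1-H3 at 1.93 Å at the transition state. On the breaking carbon-carbon bond: the forecast of 2.15 Å for C6-C1 came out 0.37 Å too short. On the contact between carbon and hydrogen: the forecast of 1.45 Å for C1-H3 came out 0.48 Å too short.

Distances are one thing; we also want to know how far each bond has changed, and for that we need a convention: by bond order is meant the Wiberg bond order in the IAO basis, by charge the IAO charge, at B3LYP-D3(BJ)/def2-SVP on the data set's geometries. On the ring bond, C6-C1 stands at 85% of its change in bond order at the transition state, and on the new bond, C1-H3 stands at 17% of its change in bond order. On these two bonds: the blind forecast that C6-C1 would be further along than C1-H3 at the transition state holds: C6-C1 is further along than C1-H3 at the transition state. For the hydroxyl bond, O3-H3 stands at 23% of its change in bond order at the transition state, and at the transition state, O3-H3 is less advanced than C6-C1. The bond orders themselves say the same of that pair: the bond order of C6-C1 at the transition state, 0.14, is smaller than that of O3-H3, 0.66. What about the carbonyl in the making? The calculation gives a bond order of 1.21 for C6-O3 at the transition state.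

Where does the charge sit in this picture? At the two ends of the opened bond the calculation gives C6 with a charge of 0.57 e and C1 with a charge of -0.45 e. On the position of the saddle point between the two sides: on average the three forming and breaking bonds stand at 42% of their change in bond order, and this is a central transition state.

Now we can ask how high it lies, and we fix the convention beforehand: unless something else is named, an energy here is an electronic energy at B3LYP-D3/TZVP in the gas phase, and a barrier is counted from the reactant as the data set optimised it on its own. The RGD1 data set gives the energies, at B3LYP-D3/TZVP; ours, on the set's geometries, are the bond orders and charges, at B3LYP-D3(BJ)/def2-SVP; the set assigned the saddle point to this reaction with a trained classifier, and it reports no path followed from it at a DFT level. The data set lists this step in the opposite direction: the side told here as the reactant is the one that it lists as the product, and the barrier told here is counted from the data set's own energies of the saddle point and of that side.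

For the ring opening the calculation gives a barrier of 64.5 kcal/mol in electronic energy at B3LYP-D3/TZVP in the gas phase (above the reactant as the data set optimised it on its own). On that height: the blind forecast of 31.0 kcal/mol for the barrier in electronic energy at B3LYP-D3/TZVP in the gas phase (above the reactant as the data set optimised it on its own) came out 33.5 kcal/mol too low. How do the two sides compare? The calculation gives a reaction energy of -6.5 kcal/mol in electronic energy at B3LYP-D3/TZVP in the gas phase (between the molecules of the two sides, each as the data set optimised it on its own). For the way back, closing the ring again, the calculation gives a reverse barrier in electronic energy at B3LYP-D3/TZVP in the gas phase (above the product as the data set optimised it on its own) that comes to 70.9 kcal/mol.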